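I start with what is drawn. The reactant is `O=[C:7]1[CH2:6][C:9](c2ccco2)=[CH:2][CH2:5][O:4]1`. It is a six-membered lactone. O4 is the ring oxygen, C7 the carbonyl carbon next to it. C6 is a methylene group between C7 and C9. C9 carries the furyl group and is doubly bonded to C2. C5 is the other methylene group, joined to C2 on one side and to O4 on the other.

The products are `O=[C:7]=[O:4]` and `c1coc([C:9](=[CH2:6])[CH:2]=[CH2:5])c1`. I compare the two sides bond by bond. C6-C7 breaks. C5-O4 breaks. That frees O4 and C7 as carbon dioxide. In the carbon chain that remains, C6-C9 rises to a double bond and C2-C5 rises to a double bond. C9-C2 drops to a single bond. O4-C7 rises to a double bond. The furyl group stays on C9 throughout and ends up on an inner carbon of the diene.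

Now my questions. Two ring bonds are cut; do they go together or one after the other? Where on the path does the transition state lie? How high is the barrier?

I fix my conventions and then walk. For the energies, the level is B3LYP-D3(BJ)/def2-SVP in the gas phase and the energies are given in electronic energy, unless something else is named; a barrier is counted from the minimum at the reactant end of the path. For the bonds, charges are IAO charges and bond orders are Wiberg bond orders in the IAO basis.

I begin at the reactant end and look at the two ring bonds that are to be cut, one at the carbonyl carbon, one at the ring oxygen. The calculation finds that at 3% of the stretch of the path in which the bonds change the electronic energy at B3LYP-D3(BJ)/def2-SVP in the gas phase is 10.8 kcal/mol above the minimum at the reactant end of the path, with C6-C7 at 1.53 Å (bond order 0.94), C5-O4 at 1.60 Å (0.84).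

Next I want the top of the path. I ask where it sits within the stretch. In the computed path, the transition state comes at 50% of the stretch of the path in which the bonds change. I keep my eyes on the same two bonds there: at 50% of the stretch of the path in which the bonds change the electronic energy at B3LYP-D3(BJ)/def2-SVP in the gas phase is 35.7 kcal/mol above the minimum at the reactant end of the path, with C6-C7 at 1.71 Å (bond order 0.68), C5-O4 at 2.23 Å (0.26).

I move on, past the top, toward the products. What is left of each ring bond on that side? Here at 74% of that stretch the energy is 28.9 kcal/mol, with C6-C7 at 2.00 Å (bond order 0.33), C5-O4 at 2.44 Å (0.06).

Now the question of sequence can be put directly. As for the two cuts, along the path C5-O4 changes before C6-C7. I can pin each one to a place on the path. For the bond at the ring oxygen, C5-O4 is half changed at 36% of the stretch of the path in which the bonds change. For the bond at the carbonyl carbon, C6-C7 is half changed at 64% of that stretch. Is there any pause between the two cuts? On this point, the path runs in one stage.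

The height remains. The climb from the lactone comes out as a barrier of 35.7 kcal/mol in electronic energy above the minimum at the reactant end of the path at B3LYP-D3(BJ)/def2-SVP in the gas phase. On the same geometries, the second level gives a barrier of 41.8 kcal/mol in electronic energy above the minimum at the reactant end of the path at ωB97M-V/def2-TZVP//B3LYP-D3(BJ)/def2-SVP in the gas phase.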